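`CC[C@@:4]1(c2cccc(C#N)c2)[CH2:5][C:2](=O)[O:3]1`

An ethyl group and a phenyl ring sit on C4 of the reactant `CC[C@@:4]1(c2cccc(C#N)c2)[CH2:5][C:2](=O)[O:3]1`, and the phenyl ring carries a cyano group meta to the carbon bonded to C4. Besides those two groups, C4 is bonded to O3 and C5, so it has four different neighbours and is a stereocentre as drawn. C5 is a methylene carbon, with two hydrogens and bonds to C4 and C2. C2 is the carbonyl carbon of the ester group: it bears the exocyclic oxygen and is bonded to O3 and C5. O3 is the ring oxygen of that ester group, bonded to C2 and C4. The lactone ring of the reactant has four members, and each of them carries a label. The reaction as drawn is `CC[C@@:4]1(c2cccc(C#N)c2)[CH2:5][C:2](=O)[O:3]1>>CC[C:4](c1cccc(C#N)c1)=[CH2:5].O=[C:2]=[O:3]`. The step drawn here, read from left to right, is a loss of carbon dioxide from a beta-lactone ([2+2] cycloreversion to an alkene).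

Reading across the arrow, one molecule gives two, and two bonds of the ring break: C5-C2 and C4-O3. These two bonds share no atom, and each of the four ring atoms belongs to one of them. The remaining two ring bonds stay in place and change their order: C5-C4 rises to a double bond, and O3-C2 rises to a double bond. The ring atoms thus part in pairs. C4 and C5 end up in the alkene `[CH2:5]=[C:4](CC)c1cccc(C#N)c1`, while C2 and O3, with the carbonyl oxygen, end up in `O=[C:2]=[O:3]`. In the alkene, C4 keeps the ethyl group and the phenyl ring and has three neighbours, so the stereocentre is gone as drawn. The phenyl ring stands directly on the double bond at C4, and C5 keeps its two hydrogens as a methylene end. In the second product, C2 holds two oxygens, each by a double bond. The ethyl group, the phenyl ring and the cyano group appear unchanged on both sides of the arrow. Every species is drawn neutral, with formal charges on none of its atoms, and all hydrogens stay on the carbons that bear them in the reactant.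

Energies are electronic, at B3LYP-D3(BJ)/def2-SVP in the gas phase, counted from the minimum at the reactant end of the path; how far a bond has come means the share made of its change in Wiberg bond order between the path's two ends. The barrier comes to 33.2 kcal/mol, the reaction energy to -13.8 kcal/mol. The saddle point in numbers: C5-C2 1.74 Å (bond order 0.61) and C4-O3 2.21 Å (bond order 0.16). At the saddle point the two breaking bonds have come 58% of their way on the mean; its class, 142 steps computed alike, has a median of 59%, with eight of ten from 57% to 60%: this step lies at the lower edge of that span, within a point of its end. Up to a reaction energy of -14.7 kcal/mol, their median, these steps make up the more downhill half, with saddle points at a median of 59%; the other half at 59%: within a point of each other: in this class the two halves do not part; this step is of the less downhill half. Its class beside two others computed alike, in the order of their median reaction energies; each gives that median and the median of how far the bonds have come at the saddle points: 222 steps of the kind a diimide reduction of an alkene: -71.4 kcal/mol, 21%; this step's own class, 142 steps: -14.7 kcal/mol, 59%; 508 steps of the kind a [1,5]-sigmatropic hydrogen shift: -3.4 kcal/mol, 49%. Over the steps of this step's class the bond in C5-C2's place is the further along at the saddle point in 0 of every 100, the one in C4-O3's place in 98; in 2 the two are level or no call can be made; in this step C4-O3 is the further along. In this step's class the bonds have come within 2 points of the class's median in eight of ten or more of the steps: so much to allow for on a next step of the class.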